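To find the bonds that have to be made and broken, start from the drawing: `C/[CH:8]=[CH:5]/Br.C[C:1](=[O:3])[O:10][OH:4]>>C[C@H:8]1[C@H:5](Br)[O:4]1.C[C:1]([OH:3])=[O:10]`. The step drawn here, read from left to right, is an epoxidation of an alkene by a peracid (the Prilezhaev reaction). On the left stand the alkene `C/[CH:8]=[CH:5]/Br` and the peracid `C[C:1](=[O:3])[O:10][OH:4]`, which is peracetic acid; on the right stand the epoxide `C[C@@H:8]1[O:4][C@H:5]1Br` and acetic acid `C[C:1](=[O:10])[OH:3]`. The epoxide is a three-membered ring of two carbons and one oxygen. O4-O10 breaks, and O4 passes from O10 to the two alkene carbons, where C8-O4 and C5-O4 are the new bonds. C8-C5 drops to a single bond. H4 passes from O4 to O3: O4-H4 breaks and H4-O3 forms. At C1, C1-O3 drops to a single bond and O10-C1 rises to a double bond. O3, the carbonyl oxygen of the peracid, is the hydroxyl oxygen of acetic acid, and O10 is its carbonyl oxygen. C8 carries a methyl group and one hydrogen, C5 a bromine and one hydrogen, and the alkene is drawn with methyl and bromine trans. The comparison is of electronic energies in the gas phase; the geometries come from B3LYP-D3(BJ)/def2-SVP and stay the same at both levels; a reaction energy is the difference between the separate, relaxed molecules of the two sides. From B3LYP-D3(BJ)/def2-SVP to ωB97M-V/def2-TZVP this step's reaction energy goes from -49.4 kcal/mol to -51.2 kcal/mol; that is a shift of -1.8 kcal/mol. For this class (503 counted steps), shifts run from -2.8 kcal/mol to -1.4 kcal/mol in eight cases of ten, with a median of -2.0 kcal/mol; this step, one of those counted, lies inside that span. Given a further step of the class, take 2.0 kcal/mol off the value at B3LYP-D3(BJ)/def2-SVP, and the result estimates that step's reaction energy at ωB97M-V/def2-TZVP, allowing 0.8 kcal/mol, as far as that span reaches from the median; that margin is on the change of level alone. This step by the rule: -49.4 kcal/mol less 2.0 kcal/mol comes to -51.4 kcal/mol, against -51.2 kcal/mol at ωB97M-V/def2-TZVP, 0.2 kcal/mol away, inside the margin.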